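`Fc1c(F)c(F)c([C@@H:6]2[CH:5]=[CH:8][S:7]2)c(F)c1F>>Fc1c(F)c(F)c(/[CH:6]=[CH:5]/[CH:8]=[S:7])c(F)c1F`

`Fc1ccc([C@H:6]2[CH:5]=[CH:8][S:7]2)cc1>>Fc1ccc(/[CH:6]=[CH:5]/[CH:8]=[S:7])cc1`

The two reactions drawn here belong to one class: read from left to right, each is a four-electron ring opening of a 2H-thiete.

One change separates the two structures: the aryl group on C6. In the pentafluorophenyl member that benzene ring carries five fluorine atoms and no hydrogen; in the 4-fluorophenyl member it carries one fluorine atom, para to the ring carbon attached to C6, and four hydrogens. Everything else in the drawings is the same, labels included, except that the two reactants are drawn with opposite configurations at C6, which does not affect the barriers.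

Each reactant is a four-membered ring of one sulfur and three carbons. Going round it: S7 is singly bonded to C6, C6 to C5, C5 is doubly bonded to C8, and C8 is singly bonded back to S7. C6 is the saturated ring carbon, with one hydrogen and the aryl group on it; C5 and C8 carry one hydrogen each.

In both reactions S7-C6 breaks, which opens the ring. No pair of atoms that was apart in the reactant ends up bonded. Around the chain the drawn bonds then change: C5-C6 rises to a double bond, C8-C5 drops to a single bond, and S7-C8 rises to a double bond. The changed group sits directly on C6, an atom of the breaking bond, and the bond joining it to C6 stays single.

Each product is an open chain, a thioaldehyde: aryl group on C6, C6 double to C5, C5 single to C8, C8 double to S7, with the C5-C6 double bond drawn trans. S7 is now a terminal atom, bonded to C8 alone.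

The two barriers have the same kind of zero: the reactant at its lowest located minimum; gaps of 1.0 kcal/mol or less are left uncalled; both media use one set of geometries, optimised in the gas phase; every barrier below is an electronic energy at B3LYP-D3(BJ)/def2-SVP.

For the pentafluorophenyl member the barrier in the gas phase is 15.9 kcal/mol, for the 4-fluorophenyl member it is 14.0 kcal/mol: the 4-fluorophenyl member has the lower barrier, by 1.9 kcal/mol.

The pentafluorophenyl member comes to a barrier of 15.0 kcal/mol in a conductor-like polarizable continuum model of acetonitrile, the 4-fluorophenyl member to one of 12.2 kcal/mol, a gap of 2.8 kcal/mol with the 4-fluorophenyl member as the lower.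

Between the gas phase and the conductor-like model of acetonitrile the two barriers move by -0.9 kcal/mol (the pentafluorophenyl member) and -1.8 kcal/mol (the 4-fluorophenyl member); the 4-fluorophenyl member's barrier less the pentafluorophenyl member's makes a gap of -1.9 kcal/mol before the change and of -2.8 kcal/mol after, a move of 0.9 kcal/mol.

Among 114 counted pairs that 91 reactions of the class form, the sizes of the moves have these medians: 1.2 kcal/mol for a barrier, 0.4 kcal/mol for a gap; for eight of ten gaps the move is 0.9 kcal/mol or less; where the gap is called in the gas phase, in 72 pairs, the order holds in the conductor-like model of acetonitrile in 67, turns in none and is too close to call in 5; the count takes in this pair too.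

As for a further pair of this class, the gap in the gas phase carries over to the conductor-like model of acetonitrile as it is, within 0.9 kcal/mol in eight cases of ten; against a gap's 0.4 kcal/mol, a barrier's own median move is 1.2 kcal/mol: twice as much or more; these numbers leave aside how near the continuum model comes to the truth.

Worked on this pair: a move of 0.9 kcal/mol, within the allowance of 0.9 kcal/mol; the 4-fluorophenyl member has the lower barrier in the gas phase and in the conductor-like model of acetonitrile alike: the order holds.

How often such an estimate holds was counted on some computed cases of the class; for further cases it may hold less often.

Outside that comparison, on the same geometries, the more reliable ωB97M-V/def2-TZVP gives gas-phase barriers of 23.5 kcal/mol for the pentafluorophenyl member and 21.6 kcal/mol for the 4-fluorophenyl member.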